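The bonds to make and break can be read straight off the drawn reaction, `FC(F)(F)[C:7]#[N+:8][O-:2].O=C1C=CC(=O)[CH:1]=[C:5]1F>>O=C1C=CC(=O)[C@@H:1]2[C:7](C(F)(F)F)=[N:8][O:2][C@:5]12F`. Two bonds form, C7-C1 and O2-C5, and no bond breaks outright as drawn. C7-N8 drops to a double bond, from the triple bond of the starting nitrile oxide. C1-C5 drops to a single bond, from a ring double bond of the quinone. O2-N8 is drawn as a single bond on both sides of the arrow.

Take the nitrile oxide. Its chain runs from the trifluoromethyl group to C7, then N8, then O2, with a formal plus on N8 and a formal minus on O2. The other partner is a fluoroquinone: a six-membered ring with two carbonyl groups and two ring double bonds. One of those double bonds is C1-C5, with a hydrogen on C1 and the fluorine on C5. The second double bond carries two hydrogens and takes no part: it is still there in the product, and so are both carbonyl groups.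

Now join the ends. The three-atom chain C7, N8, O2 spans C1 and C5: C7, with its trifluoromethyl group, goes onto C1, and O2 goes onto C5, the carbon with the fluorine. The formal charges are gone in the product, where N8 is a neutral ring nitrogen, doubly bonded to C7 and singly bonded to O2. C1, C7, N8, O2 and C5 make a five-membered ring there, fused to the six-membered ring along C1-C5. C1 keeps its hydrogen, C5 keeps its fluorine, and the product is drawn with both as stereocentres. At the saddle point the reacting atoms form a ring of five atoms.

Each number in a solvent rests on single points at the gas-phase geometries, in electronic energy at B3LYP-D3(BJ)/def2-SVP, and is set against the gas phase; the barrier is counted from the complex of the two partners; up to 0.5 kcal/mol counts as about the same. The calculation gives this ring closure a barrier of 12.7 kcal/mol in the gas phase. For acetonitrile, the conductor-like model lowers the barrier by 0.2 kcal/mol; SMD leaves it unchanged to the tenth of a kcal/mol: both count as about the same as in the gas phase. For toluene, the conductor-like model lowers the barrier by 0.1 kcal/mol; SMD raises it by 0.5 kcal/mol: both count as about the same as in the gas phase. In the conductor-like model the barrier comes out about the same in acetonitrile and in toluene: 0.1 kcal/mol apart. Charges are IAO charges. The labelled atoms are C7, N8 and O2 of the nitrile oxide and the ring carbons C1 and C5 of the quinone; at them C7-C1 and O2-C5 form, C7-N8 drops to a double bond, C1-C5 drops to a single bond, and O2-N8 is drawn single on both sides. The labelled atoms bear 0.17 e less charge, whatever its sign, at the transition state than at the reactant end of the path. In every 100 steps computed alike whose labelled atoms bear over 0.10 e less charge, signs aside, at the transition state, acetonitrile in the conductor-like model lowers the barrier in 31, raises it in 32 and leaves it about the same in 37: this step belongs to the 37 with about the same barrier; in SMD acetonitrile leaves this step's barrier about the same.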